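`C[C:7]#[N+:9][C-:8](c1cccc(F)c1)[CH:6]=[CH2:1]`

One group is swapped, on C8: a 3-fluorophenyl ring in one member, a methoxy group in the other, and everything else in the two molecules stays as it is. The 3-fluorophenyl member runs as `C[C:7]#[N+:9][C-:8](c1cccc(F)c1)[CH:6]=[CH2:1]>>C[C:7]1=[N:9][C:8](c2cccc(F)c2)=[CH:6][CH2:1]1`, and the methoxy member runs as `CO[C-:8]([CH:6]=[CH2:1])[N+:9]#[C:7]C>>CO[C:8]1=[CH:6][CH2:1][C:7](C)=[N:9]1`. Reading the drawings, the starting material is an open chain: C1 and C6 make up a vinyl end on C8, C8 is bonded to N9, and N9 is triply bonded to C7, which carries a methyl group. The formal minus charge stands on C8 and the formal plus charge on N9. C7 is joined to C1 in the product, so a five-membered ring closes. C7-C1 is the one new bond. C8-C6 rises to a double bond, C7-N9 drops to a double bond, and C6-C1 drops to a single bond. The swapped group sits directly on C8, an atom that changes its bonds in this step, while the new bond joins the two ends of the chain, C7 and C1.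

Three questions come from that. How high is the barrier with each group? How long is C7-C1 at the transition state with each group on C8? And where does each reaction end?

Start with the energies: what follows is electronic energy at ωB97M-V/def2-TZVP on geometries from B3LYP-D3(BJ)/def2-SVP in the gas phase wherever nothing else is named, with each barrier counted from the reactant at its lowest located minimum. For the swap on C8, from the methoxy member to the 3-fluorophenyl member the barrier in electronic energy above the reactant at its lowest located minimum at ωB97M-V/def2-TZVP//B3LYP-D3(BJ)/def2-SVP in the gas phase goes up by 1.2 kcal/mol, from 7.8 kcal/mol to 9.0 kcal/mol.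

Now to the transition state of each member, and to how far the bonds have come there: by bond order is meant the Wiberg bond order in the IAO basis, at B3LYP-D3(BJ)/def2-SVP. Across the pair, the transition state is early in both members. The new bond is the one to measure. C7-C1 at the transition state of the methoxy member, 2.47 Å, is longer than that bond at the transition state of the 3-fluorophenyl member, 2.42 Å.

The products are `C[C:7]1=[N:9][C:8](c2cccc(F)c2)=[CH:6][CH2:1]1` and `CO[C:8]1=[CH:6][CH2:1][C:7](C)=[N:9]1`, each a five-membered ring holding N9, with the group still on C8. On where the step ends, the reaction energy in electronic energy between the separate, relaxed molecules of the two sides at ωB97M-V/def2-TZVP//B3LYP-D3(BJ)/def2-SVP in the gas phase for the methoxy member, -54.4 kcal/mol, is lower than that for the 3-fluorophenyl member, -52.1 kcal/mol. One more look at the barrier: the barrier in electronic energy above the reactant at its lowest located minimum at B3LYP-D3(BJ)/def2-SVP in the gas phase for the methoxy member, 10.1 kcal/mol, is lower than that for the 3-fluorophenyl member, 11.5 kcal/mol.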